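`CC[C:3](/[CH:7]=[CH:2]\C)=[O:8].C1[CH:1]=[CH:5]1`

Reading the drawn structures first. On the open-chain partner, C3 bears the ethyl group and the carbonyl oxygen O8, its neighbour C7 bears a hydrogen, and C2 at the other end of the carbon-carbon double bond bears a methyl group. On the other partner, C1 and C5 are the two double-bonded carbons of a three-membered ring closed by a methylene group. As drawn, the step is `CC[C:3](/[CH:7]=[CH:2]\C)=[O:8].C1[CH:1]=[CH:5]1>>CC[C:3]1=[CH:7][C@@H:2](C)[C@H:1]2C[C@H:5]2[O:8]1`.

As drawn, from left to right, this step is a hetero-Diels-Alder reaction of a heterodiene with an alkene.

Two bonds form, C2-C1 and O8-C5, and a six-membered ring closes through O8, C3, C7, C2, C1 and C5. C7-C3 rises to a double bond. C2-C7, C3-O8 and C1-C5 each drop to a single bond.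

How hard should this be? The forecaster reasoned that the three-membered ring would give back stored energy on losing its double bond. It reasoned that this release would ease the barrier and push the step downhill. The forecaster judged the carbonyl oxygen a weaker terminus than carbon. The forecaster argued that the heterodiene would pay for the arrangement it had to adopt, with the methyl group on C2 in the way. The barrier should therefore sit below that of a simple alkene partner. The forecaster expected a downhill step because two pi bonds would trade for two sigma bonds; it reasoned that the fused product would keep some of the stored energy.

Now the height. Here the level is ωB97M-V/def2-TZVP//B3LYP-D3(BJ)/def2-SVP in the gas phase, energies are told in electronic energy and a barrier is measured from the separated molecules, save where something else is named. The reacting atoms at the transition state form a ring of six atoms, in the exo arrangement. The calculation arrives at a barrier that comes to 21.9 kcal/mol in electronic energy above the separated molecules at ωB97M-V/def2-TZVP//B3LYP-D3(BJ)/def2-SVP in the gas phase. On the height of the saddle point, the blind forecast of 18.0 kcal/mol for the barrier in electronic energy above the separated molecules at ωB97M-V/def2-TZVP//B3LYP-D3(BJ)/def2-SVP in the gas phase was 3.9 kcal/mol too low.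

Next, the kind of energy. Zero-point energy comes in first, with a barrier that comes to 23.7 kcal/mol in electronic energy with zero-point energy above the separated molecules at ωB97M-V/def2-TZVP//B3LYP-D3(BJ)/def2-SVP in the gas phase. The enthalpy of activation is the difference in enthalpy between the saddle point and the separated molecules. For that quantity the entry is a barrier that comes to 22.6 kcal/mol in enthalpy above the separated molecules at ωB97M-V/def2-TZVP//B3LYP-D3(BJ)/def2-SVP in the gas phase. Free energy brings a barrier that comes to 36.3 kcal/mol in free energy (harmonic, 1 atm) above the separated molecules at ωB97M-V/def2-TZVP//B3LYP-D3(BJ)/def2-SVP in the gas phase. Treating the low modes differently gives a barrier that comes to 36.4 kcal/mol in free energy (low modes after Grimme, 1 atm) above the separated molecules at ωB97M-V/def2-TZVP//B3LYP-D3(BJ)/def2-SVP in the gas phase. Then the standard state: the harmonic treatment stands at a barrier that comes to 34.4 kcal/mol in free energy (harmonic, 1 M) above the separated molecules at ωB97M-V/def2-TZVP//B3LYP-D3(BJ)/def2-SVP in the gas phase. The last entry of this series is a barrier that comes to 34.5 kcal/mol in free energy (low modes after Grimme, 1 M) above the separated molecules at ωB97M-V/def2-TZVP//B3LYP-D3(BJ)/def2-SVP in the gas phase.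

Then the level of theory, on unchanged geometries. With the saddle point and the minima on both sides kept as optimised at B3LYP-D3(BJ)/def2-SVP, the barrier in electronic energy above the separated molecules in the gas phase comes to 15.9 kcal/mol at B3LYP-D3(BJ)/def2-SVP, 22.0 kcal/mol at M06-2X/def2-TZVP, 21.8 kcal/mol at ωB97X-D/6-311+G(d,p), 22.9 kcal/mol at ωB97X-D/def2-TZVP and 21.9 kcal/mol at ωB97M-V/def2-TZVP. Taking the levels one at a time, set against B3LYP-D3(BJ)/def2-SVP, M06-2X/def2-TZVP//B3LYP-D3(BJ)/def2-SVP raises the barrier, counted from the separated molecules, by 6.1 kcal/mol; both barriers are in electronic energy in the gas phase. Next in line, set against B3LYP-D3(BJ)/def2-SVP, ωB97X-D/6-311+G(d,p)//B3LYP-D3(BJ)/def2-SVP raises the barrier, counted from the separated molecules, by 5.9 kcal/mol; both barriers are in electronic energy in the gas phase. And for the remaining one, set against B3LYP-D3(BJ)/def2-SVP, ωB97X-D/def2-TZVP//B3LYP-D3(BJ)/def2-SVP raises the barrier, counted from the separated molecules, by 7.0 kcal/mol; both barriers are in electronic energy in the gas phase.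

Last, where the step leads. The geometry's own level has a reaction energy of -48.5 kcal/mol in electronic energy between the minima at the two ends of the path at B3LYP-D3(BJ)/def2-SVP in the gas phase. The path ends with a reaction energy of -49.8 kcal/mol in electronic energy between the minima at the two ends of the path at ωB97M-V/def2-TZVP//B3LYP-D3(BJ)/def2-SVP in the gas phase. The calculation also has a reaction energy of -53.8 kcal/mol in electronic energy between the separate, relaxed molecules of the two sides at ωB97M-V/def2-TZVP//B3LYP-D3(BJ)/def2-SVP in the gas phase. The blind forecast of -38.0 kcal/mol for the reaction energy in electronic energy between the separate, relaxed molecules of the two sides at ωB97M-V/def2-TZVP//B3LYP-D3(BJ)/def2-SVP in the gas phase was 15.8 kcal/mol too high.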